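Which bonds change when this pyridine meets this dioxirane, and what stands at the reacting atoms?

Start with the drawing: `COc1ccc(-c2cccc[n:9]2)cc1.[CH2:4]1[O:7][O:5]1>>COc1ccc(-c2cccc[n+:9]2[O-:7])cc1.[CH2:4]=[O:5]`. As drawn, from left to right, this step is an oxidation of a pyridine at nitrogen to its N-oxide by a dioxirane.

On the left, `COc1ccc(-c2cccc[n:9]2)cc1` is a pyridine ring whose reacting atom, N9, has two ring carbons as its neighbours and carries no formal charge. One of those carbons bears a hydrogen. The other bears a benzene ring, and that benzene ring has a methoxy group at the position opposite its link to the pyridine. The partner, `[CH2:4]1[O:7][O:5]1`, is a three-membered ring of C4, O5 and O7. C4 is a methylene carbon with a single bond to each oxygen, and the two oxygens are joined to each other by a single bond. O7, the oxygen that reacts with N9, has C4 and O5 as its two neighbours.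

On the right stand two molecules. In `COc1ccc(-c2cccc[n+:9]2[O-:7])cc1`, O7 sits on N9, and the drawing gives N9 a formal positive charge and O7 a formal negative charge. The second product, `[CH2:4]=[O:5]`, holds C4 with its two hydrogens and O5. The new bond is N9-O7. Two bonds are gone, O7-O5 and O7-C4, and the three-membered ring is open: O7 passes from that ring to N9. The partner it leaves keeps C4 and O5, and O5-C4 rises to a double bond.

The energies are electronic, in the gas phase; the two levels differ in how the energy is computed, not in the structures: the geometries are those of B3LYP-D3(BJ)/def2-SVP; by reaction energy is meant the difference between the separate, relaxed molecules of the two sides. At B3LYP/def2-SVP this step's reaction energy is -31.1 kcal/mol; at B3LYP-D3(BJ)/def2-SVP it is -32.4 kcal/mol: the reaction energy shifts by -1.3 kcal/mol. Over 36 counted steps of this class, the same change of level shifts the reaction energy by -0.7 kcal/mol in the median, by -1.3 kcal/mol to -0.3 kcal/mol in eight of ten; this step is among those counted and lies at the lower end of that span. For a further step of this class, the estimate of the reaction energy at B3LYP-D3(BJ)/def2-SVP is the value at B3LYP/def2-SVP less 0.7 kcal/mol, give or take 0.6 kcal/mol (how far that span reaches from its median); that margin is on the change of level alone; the margin, 0.6 kcal/mol, is more than half of the median's 0.7 kcal/mol: the rule tells which way the reaction energy shifts rather than by how much. Applied to this step, the rule turns -31.1 kcal/mol into -31.8 kcal/mol (less 0.7 kcal/mol); at B3LYP-D3(BJ)/def2-SVP the calculation gives -32.4 kcal/mol, a gap of 0.6 kcal/mol, inside the margin; without the median shift the two values lie 1.3 kcal/mol apart.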